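The bonds to make and to break are read from `C[C:5](/[CH:3]=[C:4](/c1ccc(Cl)cc1)[CH:7]=[CH2:9])=[C:2]=O>>C[C:5]1=[CH:3][C:4](c2ccc(Cl)cc2)=[CH:7][CH2:9][C:2]1=O`. C2-C9 is the one new bond. C2-C5 drops to a single bond, C3-C4 drops to a single bond, and C7-C9 drops to a single bond. C5-C3 rises to a double bond, and C4-C7 rises to a double bond. Nothing is cut outright: each of these five stays at least a single bond.

The step drawn here, read from left to right, is a six-electron ring closure of a dienylketene to a cyclohexa-2,4-dienone.

What goes in? The reactant `[CH2:9]=[CH:7]/[C:4](=[CH:3]\[C:5](C)=[C:2]=O)c1ccc(Cl)cc1` is an open chain. Its carbons run C2, C5, C3, C4, C7, C9, and double bonds join C2 to C5, C3 to C4 and C7 to C9. C2 also carries a double bond to oxygen, which makes it the central carbon of the ketene unit. C9 is the methylene end of the chain.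

What comes out? The product `C[C:5]1=[CH:3][C:4](c2ccc(Cl)cc2)=[CH:7][CH2:9][C:2]1=O` is a six-membered carbocycle with one ketone group. C2 is now the carbonyl carbon, bonded to C5 and to C9. C9 is a ring methylene between C2 and C7. The double bonds of the ring lie between C5 and C3 and between C4 and C7.

What sits on the two atoms that join, and next to them? C2 bears its oxygen and no hydrogen. C9 bears two hydrogens. Next to C2 stands C5, which bears a methyl group. Next to C9 stands C7, which bears one hydrogen.

What sits on the middle of the chain? C3 bears one hydrogen. C4 bears a para-chlorophenyl group, with the chlorine at the far end of that aromatic ring from C4. None of the bonds of this group is on the list of bonds that change.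

Does any hydrogen or group change its carbon? None does. C3 and C7 keep one hydrogen each, C9 keeps two, the methyl group stays on C5, the para-chlorophenyl group stays on C4, and the oxygen stays on C2.

How far a bond has come means the share that it has made of its change in Wiberg bond order between the path's two ends; energies are electronic, at B3LYP-D3(BJ)/def2-SVP, in the gas phase, counted from the minimum at the reactant end of the path. 6.4 kcal/mol up to the saddle point, -33.1 kcal/mol from end to end of the path. At the saddle point C2-C9 measures 2.23 Å (bond order 0.26).

25%: so far the forming bond has come at the saddle point; over 118 steps of the class, computed alike, the median is 27%, and the middle eight tenths run from 25% to 29%: this step lies at the lower edge of that span, within a point of its end. Of these steps the half with a reaction energy of -28.6 kcal/mol or under has its saddle points at a median of 26%, the other half at 28%: in this class the bonds have come less far at the saddle points of the more downhill steps; this step is of the more downhill half. Its class beside two others computed alike, in the order of their median reaction energies; each gives that median and the median of how far the bonds have come at the saddle points: a 1,3-dipolar cycloaddition of an azomethine ylide to an alkyne, 123 steps: -67.2 kcal/mol, 21%; this step's class, 118 steps: -28.6 kcal/mol, 27%; a loss of dihydrogen from a cyclohexa-1,4-diene to an arene, 82 steps: -2.6 kcal/mol, 48%. In this step's class the bonds have come within 2 points of the class's median in eight of ten or more of the steps: so much to allow for on a next step of the class; less far the more downhill that next step is.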